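`[H]/N=[C:5](/[NH2:2])[CH:7](N)N`

The bonds of this step change in a ring of four reacting atoms at the saddle point, C7, C5, N2 and H2, and the reaction as drawn is `[H]/N=[C:5](/[NH2:2])[CH:7](N)N>>N[CH2:7]N.N=[C:5]=[NH:2]`. In this step a carbon-hydrogen bond forms, a carbon-carbon bond breaks, a hydrogen-nitrogen bond breaks and a carbon-nitrogen single bond becomes a double bond; the steps of its class, steps that start from one molecule, taken from two public data sets and computed anew, all share this pattern of bonds between the same elements. For the class it counts which bonds change and which of them share an atom, nothing else in the molecule; no member has more than 9 non-hydrogen atoms. The reactant is one uncharged molecule with a chain of two carbon atoms, C5 and C7, joined by a single bond. C5 is the carbon of an amidine group: besides C7 it bears N2, an amino nitrogen carrying H2 and one further hydrogen, and a second nitrogen, drawn with one hydrogen and a double bond to C5. C7 is a saturated carbon and bears two amino groups and one hydrogen besides its bond to C5. H2 is bonded to N2 in the reactant and to C7 in the product: N2-H2 breaks and C7-H2 forms. In the same step C7-C5 breaks, and C5-N2 rises to a double bond. Two uncharged molecules result. One is diaminomethane, where C7 bears two hydrogens, the former H2 being the new one, beside its two amino groups. The other is carbodiimide, where C5 bears two double bonds to nitrogen and N2 bears one hydrogen. Both barriers count from the minimum at the reactant end of the path, at B3LYP-D3(BJ)/def2-SVP in the gas phase, with geometries and harmonic frequencies of that level; in this class one molecule passes through the saddle point. The energy that vibrations keep at absolute zero, the zero-point energy, differs between starting point and saddle point: that difference is added to the electronic barrier. -7.3 kcal/mol: that is the correction of this step, whose barrier is 93.2 kcal/mol in electronic energy and 85.9 kcal/mol with zero-point energy. -5.1 kcal/mol is the median correction over 163 of the class's steps, and -6.6 kcal/mol to -3.5 kcal/mol holds four in five of them; the step told here lies under that range. With 5.1 kcal/mol taken off, the electronic barrier met the barrier with zero-point energy within 1.6 kcal/mol in at least four of five counted steps; the same serves for a further step of the class. Here: 88.1 kcal/mol with the median correction, 85.9 kcal/mol by the calculation: 2.2 kcal/mol apart, outside the margin.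

How often such an estimate holds was counted on some computed cases of the class; for further cases it may hold less often.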